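Let us begin with what the forecaster had in front of it: the drawn structures, the bonds that change, the level and the medium, and not one computed number. Here is the reaction: `C[CH2:9][C@@:2](C)(O)[CH2:1][O:7]N>>C[CH2:9][CH2:1][C@@:2](C)(O)[O:7]N`.

On the left, C2 is a quaternary carbon. It bears a methyl group, a hydroxyl, C1 and the ethyl group attached through C9. C1 is a methylene that holds O7, and O7 carries the amino group. On the right, C9 is bonded to C1 and O7 to C2. So C1-C9 forms, C2-O7 forms, C2-C9 breaks and C1-O7 breaks.

The forecaster pictured a double exchange across C1-C2, with both groups bridging that axis in one motion. It reasoned that the cost would lie in stretching two sigma bonds at once. C2 should take on cationic character as the ethyl group loosens, and the forecaster thought the hydroxyl lone pair would stabilise it. The forecaster assumed that O7 would be a reasonable nucleophile toward that centre. It expected this help from the hydroxyl to ease the barrier of an unassisted shift of this kind.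

The forecaster judged that charge separation would be modest overall, since C1 would gain an alkyl group while losing the electronegative oxygen. It reasoned that two oxygens on one carbon should make the step close to thermoneutral or slightly downhill. The forecaster concluded that the transition state should lie near the middle of the path.

For the geometry, the forecaster reasoned that a bridging alkyl group would leave both partial carbon-carbon bonds stretched beyond a normal single bond. It expected the oxygen bridge to sit a bit tighter, since oxygen would have shorter normal bonds and some ionic character.

Now we take the four bonds one at a time, and we start at C2, where C2-C9 breaks. For this bond the calculation gives C2-C9 measuring 1.54 Å at the reactant end of the path, then C2-C9 measuring 2.29 Å at the transition state. The forecast of 2.15 Å for C2-C9 was 0.14 Å too short, which counts as a hit.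

Then comes C2-O7, the new bond at that carbon. Here we have C2-O7 measuring 1.45 Å at the product end of the path and C2-O7 measuring 2.36 Å at the transition state. The forecast of 2.05 Å for C2-O7 was 0.31 Å too short.

At C1 the partners change places: C1-O7 breaks and C1-C9 forms. The breaking bond appears with C1-O7 measuring 1.41 Å at the reactant end of the path and C1-O7 measuring 2.00 Å at the transition state. The forming one appears with C1-C9 measuring 1.54 Å at the product end of the path and C1-C9 measuring 2.13 Å at the transition state.

At the transition state the reacting atoms form a ring of four atoms. The optimised saddle point has a single imaginary frequency of 841i cm-1, and the path runs in one stage. What moves in that mode? At the C1 end, of the stretching of the four forming and breaking bonds in the imaginary mode, C1-C9 makes up 41%, and of the stretching of the four forming and breaking bonds in the imaginary mode, C1-O7 makes up 41%. At the C2 end, of the stretching of the four forming and breaking bonds in the imaginary mode, C2-C9 makes up 12%, and of the stretching of the four forming and breaking bonds in the imaginary mode, C2-O7 makes up 6%.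

We turn to a second measure of these bonds. Bond orders are Wiberg bond orders in the IAO basis and charges are IAO charges, at B3LYP-D3(BJ)/def2-SVP. The two bonds at C2 carry a bond order of 0.25 for C2-C9 at the transition state and a bond order of 0.12 for C2-O7. The two at C1 carry a bond order of 0.31 for C1-O7 and a bond order of 0.38 for C1-C9. C2-C9 has covered 74% of the way to its product bond order, and C2-O7 has covered 10% of the way to its product bond order. C1-O7 has covered 69% of the way to its product bond order, and C1-C9 has covered 38% of the way to its product bond order. The four forming and breaking bonds have made 48% of their change in bond order on average, and the blind forecast that the transition state would be central holds: the saddle point is central.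

That leaves the height of the climb. Barriers are counted from the minimum at the reactant end of the path; unless something else is named they are given in electronic energy, in the gas phase, at ωB97M-V/def2-TZVP//B3LYP-D3(BJ)/def2-SVP. For this exchange the calculation gives a barrier in electronic energy above the minimum at the reactant end of the path at ωB97M-V/def2-TZVP//B3LYP-D3(BJ)/def2-SVP in the gas phase that comes to 96.0 kcal/mol. The blind forecast of 48.0 kcal/mol for the barrier in electronic energy above the minimum at the reactant end of the path at ωB97M-V/def2-TZVP//B3LYP-D3(BJ)/def2-SVP in the gas phase was 48.0 kcal/mol too low.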